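Question: how does the ring closure between `C=CC(=O)C(F)(F)F` and `C=COCC` run along its path, where does its transition state lie, and how high is the climb?

Start with the groups as drawn. In `FC(F)(F)[C:1]([CH:3]=[CH2:8])=[O:7]` the carbonyl carbon C1 carries the trifluoromethyl group and the oxygen O7, and it is joined to C3, whose neighbour C8 is a terminal methylene end. In `CCO[CH:6]=[CH2:2]` the carbon C6 bears the ethoxy group, and C2 is the terminal methylene end. The product `CCO[C@H:6]1[O:7][C:1](C(F)(F)F)=[CH:3][CH2:8][CH2:2]1` holds a ring of six atoms as drawn, with C6 next to the ring oxygen. To reach it, C8-C2 forms and O7-C6 forms. Inside the ketone, C3-C1 rises to a double bond, C8-C3 drops to a single bond and C1-O7 drops to a single bond. In the ether partner, C2-C6 drops to a single bond. The reacting atoms form a ring of six atoms at the transition state, and its shape is endo.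

What would one expect from these structures alone? The forecaster reasoned that the trifluoromethyl group and the carbonyl group make the ketone a good acceptor of electrons. It reasoned that the chief interaction sets the methylene end of the ether against the methylene end of the enone. The carbon-carbon bond was therefore expected to run in front of the carbon-oxygen bond. The forecaster thought that the carbon-oxygen bond would close on the same slope, so no separate intermediate was expected. Because both partners looked strongly activated to the forecaster, the barrier should be easy to pass and the transition state should be early.

Now the path itself, from the reactant end. Two conventions are needed. For the energies, the level is B3LYP-D3(BJ)/def2-SVP in the gas phase and the energies are given in electronic energy, unless something else is named; a barrier is counted from the complex of the two partners. For the bonds, bond orders are Wiberg bond orders in the IAO basis and charges are IAO charges.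

Look at the two gaps that are to close, near the start of the stretch: at 1% of the stretch of the path in which the bonds change the electronic energy at B3LYP-D3(BJ)/def2-SVP in the gas phase is 3.5 kcal/mol above the complex of the two partners, with C8-C2 at 2.57 Å (bond order 0.10), O7-C6 at 2.76 Å (0.03).

Next comes the top of the profile. The saddle point stands at a barrier of 10.7 kcal/mol in electronic energy above the complex of the two partners at B3LYP-D3(BJ)/def2-SVP in the gas phase. On the same geometry, the second method yields a barrier of 14.9 kcal/mol in electronic energy above the complex of the two partners at ωB97M-V/def2-TZVP//B3LYP-D3(BJ)/def2-SVP in the gas phase. Regarding that height, the blind forecast of 13.0 kcal/mol for the barrier in electronic energy above the complex of the two partners at B3LYP-D3(BJ)/def2-SVP in the gas phase lies 2.3 kcal/mol over the calculated value. Where on the path does this top lie? The blind forecast that the transition state would be early holds: judged by how far the bond changes have come, the transition state is early.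

Beyond the top, the thing to watch is again the pair of new bonds, now at the middle of the stretch: at 50% of the stretch of the path in which the bonds change the electronic energy at B3LYP-D3(BJ)/def2-SVP in the gas phase is 6.9 kcal/mol above the complex of the two partners, with C8-C2 at 1.68 Å (bond order 0.81), O7-C6 at 2.41 Å (0.24).

As for the sequence of the two closures, the blind forecast that C8-C2 would change before O7-C6 along the path holds: along the path O7-C6 lags behind C8-C2.

What remains is the number of stages. The forecast that the path would run in one stage holds: the path has a single stage.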